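`[CH:9]#[N+:2][CH2-:3].C[C:8](C)=[CH2:6]`

Two methyl groups sit on C8 of the alkene and two hydrogens on C6, its other end, in `[CH:9]#[N+:2][CH2-:3].C[C:8](C)=[CH2:6]>>C[C:8]1(C)[CH2:3][N:2]=[CH:9][CH2:6]1`. The step drawn here, read from left to right, is a 1,3-dipolar cycloaddition of a nitrile ylide to an alkene. The left-hand molecule is a chain of three heavy atoms: C9 carries one hydrogen and a triple bond to N2, N2 carries a formal positive charge, and the methylene carbon C3 carries a formal negative charge. The right-hand molecule is the alkene, with C6 and C8 joined by the double bond. The product is neutral: a five-membered ring of C8, C3, N2, C9 and C6, with a double bond between N2 and C9. C9-C6 forms and C3-C8 forms, which ties both ends of the ylide to the alkene carbons. No bond is gone outright; C6-C8 drops to a single bond. A reaction energy is the difference between the separate, relaxed molecules of the two sides; all energies are electronic energies in the gas phase; both levels are run on one set of geometries, from B3LYP-D3(BJ)/def2-SVP. From B3LYP-D3(BJ)/def2-SVP to B3LYP-D3(BJ)/def2-TZVP this step's reaction energy goes from -68.2 kcal/mol to -63.5 kcal/mol; that is a shift of +4.7 kcal/mol. Among the 262 steps counted for this class, the median shift is +4.9 kcal/mol and eight of ten fall between +4.1 kcal/mol and +5.8 kcal/mol; this step is among those counted and lies inside that span. With a further step of this class in hand, the estimate of the reaction energy at B3LYP-D3(BJ)/def2-TZVP is the value at B3LYP-D3(BJ)/def2-SVP plus 4.9 kcal/mol, allowing 0.9 kcal/mol, as far as that span reaches from the median; it is the shift's spread that the margin measures: how near either level comes to the true value is another matter. Worked on this step, -68.2 kcal/mol plus 4.9 kcal/mol makes -63.3 kcal/mol, where B3LYP-D3(BJ)/def2-TZVP gives -63.5 kcal/mol; 0.2 kcal/mol apart, inside the margin. With the geometries unchanged, a better level, ωB97M-V/def2-TZVP, gives this step a reaction energy of -74.6 kcal/mol.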